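Take `C/[CH:9]=[N+:2](/C)[O-:8]` and `CC(=O)N(C)C[C:7]#[CH:4]`. The bonds that have to be made start from C9 and O8 of the one molecule and end on C7 and C4 of the other. And what has to be broken? No bond outright: C9-N2 drops to a single bond, and the triple bond C7-C4 ends as a double bond. N2-O8 is drawn as a single bond on both sides, with the formal charges on N2 and O8 gone from the product.

Now look at what each end carries. C9 bears a methyl group and a hydrogen, and N2 bears a methyl group. C4 bears a hydrogen, while C7 is the substituted carbon: it holds a methylene group, and that is attached to a nitrogen with a methyl and an acetyl group. You can pair these ends in two ways, and that is the fork.

On the substituted carbon at carbon path, C9-C7 and O8-C4 form: `C/[CH:9]=[N+:2](/C)[O-:8].CC(=O)N(C)C[C:7]#[CH:4]>>CC(=O)N(C)C[C:7]1=[CH:4][O:8][N:2](C)[C@@H:9]1C`. In this product the methylene group stands on the ring carbon bonded to C9. On the substituted carbon at oxygen path, C9-C4 and O8-C7 form: `C/[CH:9]=[N+:2](/C)[O-:8].CC(=O)N(C)C[C:7]#[CH:4]>>CC(=O)N(C)C[C:7]1=[CH:4][C@H:9](C)[N:2](C)[O:8]1`. Here the methylene group stands on the ring carbon bonded to O8. Either way you get a five-membered ring of C7, C4, O8, N2 and C9.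

What is open? How far have the new bonds come at each transition state? How high is each barrier, and which path has the lower one?

Begin with the substituted carbon at carbon path, whose optimised saddle point has 2.23 Å for C9-C7 and 2.05 Å for O8-C4 at the transition state of the substituted carbon at carbon path. To say how far those bonds have come, you need one convention: the bond orders are of Wiberg's kind, in the IAO basis, at B3LYP-D3(BJ)/def2-SVP. With that in hand, C9-C7 has covered 33% of the way to its product bond order at the transition state of the substituted carbon at carbon path, and O8-C4 has covered 32% of the way to its product bond order.

Now swap the pairing. The saddle point of the substituted carbon at oxygen path shows 2.19 Å for C9-C4 and 2.15 Å for O8-C7 at the transition state of the substituted carbon at oxygen path. For the same question of progress, C9-C4 has covered 34% of the way to its product bond order, and O8-C7 has covered 27% of the way to its product bond order.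

How high are the two barriers? Energies come in at this point, and here is what they mean: the setting, unless another is named: electronic energy, ωB97M-V/def2-TZVP//B3LYP-D3(BJ)/def2-SVP, the gas phase, with a barrier measured from the separated molecules. Both paths start from the same two molecules, and in the calculation from the substituted carbon at oxygen path to the substituted carbon at carbon path the barrier in electronic energy above the separated molecules at ωB97M-V/def2-TZVP//B3LYP-D3(BJ)/def2-SVP in the gas phase goes up by 2.3 kcal/mol, from 11.4 kcal/mol to 13.7 kcal/mol. As the verdict on the fork, the substituted carbon at oxygen path is favoured over the substituted carbon at carbon path, of the paths computed.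

What sets the two paths apart beyond that? Take the products, each set against the separated starting molecules. The reaction energy in electronic energy between the separate, relaxed molecules of the two sides at ωB97M-V/def2-TZVP//B3LYP-D3(BJ)/def2-SVP in the gas phase on the substituted carbon at oxygen path, -52.1 kcal/mol, is lower than that on the substituted carbon at carbon path, -49.6 kcal/mol.

Where on the path do the saddle points stand? The transition state is early in both paths. And how do the two new bonds of the substituted carbon at carbon path stand against each other? C9-C7 and O8-C4 are about equally far along at the transition state of the substituted carbon at carbon path.

One last question: what do the two barriers look like at the geometry's own level? The barrier in electronic energy above the separated molecules at B3LYP-D3(BJ)/def2-SVP in the gas phase on the substituted carbon at oxygen path, 6.3 kcal/mol, is lower than that on the substituted carbon at carbon path, 8.4 kcal/mol.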